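`CC(C)C[C:1]1=[C:3](C)[CH2:6][S@@:7](=O)[O:2][CH2:9]1>>CC(C)C[C:1]([C:3](C)=[CH2:6])=[CH2:9].O=[S:7]=[O:2]`

`COC(=O)[C:1]1=[C:3](C)[CH2:6][S@@:7](=O)[O:2][CH2:9]1>>COC(=O)[C:1]([C:3](C)=[CH2:6])=[CH2:9].O=[S:7]=[O:2]`

Taken from left to right as drawn, each of the two reactions is a retro-hetero-Diels-Alder loss of sulfur dioxide from a sultine to a diene.

The single change between the two drawings is the group on C1: an isobutyl group in the isobutyl member, a methoxycarbonyl group in the methoxycarbonyl member. Left-hand side of each reaction: one molecule, a six-membered ring running C1, C3, C6, S7, O2, C9, with a double bond between C1 and C3, a methyl group on C3 and an extra oxygen on S7. Right-hand side of each: two separate molecules, an open-chain diene and sulfur dioxide. Gone on the right are two ring bonds: C6-S7 breaks and C9-O2 breaks. C6-C3 rises to a double bond. C1-C9 rises to a double bond. O2-S7 rises to a double bond. C3-C1 drops to a single bond. The diene holds the chain C9, C1, C3, C6, with methylene ends at C9 and C6. The changed group stands directly on C1 on each side, joined through its methylene carbon in the isobutyl member and through its carbonyl carbon in the methoxycarbonyl member. C1 is an atom whose bonds change, and it is next to C9 and C3, which also have bonds that change.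

The reaction energies compared are electronic ones, for the gas phase; the structures of reactants and products were optimised once, at B3LYP-D3(BJ)/def2-SVP, and both levels use them; right-hand side less left-hand side, taken between the separate, relaxed molecules of the two sides: that is either member's reaction energy; a difference of 1.0 kcal/mol or less is too close to call; above that, the lower reaction energy is the more negative or less positive one.

The reaction energies at B3LYP-D3(BJ)/def2-SVP are 18.2 kcal/mol (the isobutyl member) and 16.9 kcal/mol (the methoxycarbonyl member); the difference comes to 1.3 kcal/mol, and the lower value belongs to the methoxycarbonyl member.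

For the reaction energy at ωB97M-V/def2-TZVP the calculation returns 10.9 kcal/mol for the isobutyl member and 9.9 kcal/mol for the methoxycarbonyl member: too close to call, the difference being 1.0 kcal/mol.

On paper, the methoxycarbonyl member's reaction forwards and the isobutyl member's backwards add up to an exchange, whose energy is the methoxycarbonyl member's reaction energy less the isobutyl member's.

On going from B3LYP-D3(BJ)/def2-SVP to ωB97M-V/def2-TZVP the reaction energy of the isobutyl member shifts by -7.3 kcal/mol, the one of the methoxycarbonyl member by -7.0 kcal/mol: the difference goes from -1.3 kcal/mol to -1.0 kcal/mol, a change of 0.3 kcal/mol.

In this class, where 306 pairs of 266 reactions are counted, one reaction energy shifts by 5.8 kcal/mol and a pair's difference by 0.4 kcal/mol (median sizes); in eight pairs out of ten the difference changes by 1.4 kcal/mol at most; a lower member is named at B3LYP-D3(BJ)/def2-SVP in 159 pairs; at ωB97M-V/def2-TZVP that member stays lower in 123, gives way in none, and the call is too close in 36; the pairs counted for the class include this pair.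

On a further pair from this class, take the difference at ωB97M-V/def2-TZVP to be its value at B3LYP-D3(BJ)/def2-SVP: within 1.4 kcal/mol of that value eight times out of ten; in 123 of the 159 ranked pairs the lower member stays the same; one reaction energy alone shifts by 5.8 kcal/mol in the median, at least double the 0.4 kcal/mol of a difference; what is measured is the change of level, not the error of either level.

Held against that rule, this pair's difference changes by 0.3 kcal/mol, within the rule's 1.4 kcal/mol; at B3LYP-D3(BJ)/def2-SVP the lower reaction energy belongs to the methoxycarbonyl member; at ωB97M-V/def2-TZVP the call is too close.

How often such an estimate holds was counted on some computed cases of the class; for further cases it may hold less often.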